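`C#C[C:2](/[N:9]=[C:5](\C)CO)=[CH2:8]`

Start with the ring of four atoms in which the bonds change at the saddle point: C2, N9, C5 and C8. Look at the reactant, `C#C[C:2](/[N:9]=[C:5](\C)CO)=[CH2:8]`. C2 carries an ethynyl group, a methylene end C8 and the nitrogen N9. N9 is in turn doubly bonded to C5, the carbon with a methyl group and a hydroxymethyl group. What has to happen to reach `C#C[C:2]1=[N:9][C:5](C)(CO)[CH2:8]1`? C5-C8 forms, and that is the one new bond. Around it the drawn bonds shift: C2-C8 drops to a single bond, C2-N9 rises to a double bond, and C5-N9 drops to a single bond.

The saddle point and the minima on both sides of it were optimised at B3LYP-D3(BJ)/def2-SVP. The other levels are single points on those structures. Now you have three questions. How high is the climb at the geometry's own level? What do the other levels make of it? And what does the dispersion term do to it?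

You need a convention for the energies: unless something else is named, an energy here is an electronic energy at B3LYP-D3(BJ)/def2-SVP in the gas phase, and a barrier is counted from the minimum at the reactant end of the path.

For the closure of C5-C8 the calculation gives a 41.1 kcal/mol barrier in electronic energy above the minimum at the reactant end of the path at B3LYP-D3(BJ)/def2-SVP in the gas phase. Take away the dispersion correction and you find a 41.6 kcal/mol barrier in electronic energy above the minimum at the reactant end of the path at B3LYP/def2-SVP//B3LYP-D3(BJ)/def2-SVP in the gas phase. Go on to the third level and the calculation gives a 42.7 kcal/mol barrier in electronic energy above the minimum at the reactant end of the path at M06-2X/def2-TZVP//B3LYP-D3(BJ)/def2-SVP in the gas phase.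

What about the energy of the product end? At the geometry's own level the calculation gives a 6.5 kcal/mol reaction energy in electronic energy between the minima at the two ends of the path at B3LYP-D3(BJ)/def2-SVP in the gas phase. The uncorrected level has a 6.7 kcal/mol reaction energy in electronic energy between the minima at the two ends of the path at B3LYP/def2-SVP//B3LYP-D3(BJ)/def2-SVP in the gas phase. The third level has a 4.5 kcal/mol reaction energy in electronic energy between the minima at the two ends of the path at M06-2X/def2-TZVP//B3LYP-D3(BJ)/def2-SVP in the gas phase.

Now the shifts, in the same order of levels. As for the correction, at B3LYP-D3(BJ)/def2-SVP, in electronic energy, the D3(BJ) dispersion term moves the barrier, counted from the minimum at the reactant end of the path, by 0.5 kcal/mol, which counts as about the same. As for the third level, in electronic energy in the gas phase, the change from B3LYP-D3(BJ)/def2-SVP to M06-2X/def2-TZVP//B3LYP-D3(BJ)/def2-SVP raises the barrier, counted from the minimum at the reactant end of the path, by 1.7 kcal/mol.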